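In `O=c1o[cH:7][c:9](C(F)(F)F)[cH:5][cH:4]1.FC(F)[C:3]#[CH:1]>>O=C1O[C@H:7]2[C:9](C(F)(F)F)=[CH:5][C@@H:4]1[CH:1]=[C:3]2C(F)F`, the bonds that have to be made are C4-C1 and C7-C3. Both join the ring of `O=c1[cH:4][cH:5][c:9](C(F)(F)F)[cH:7]o1` to the alkyne `[CH:1]#[C:3]C(F)F`: C4 stands next to the carbonyl carbon, C7 stands next to the ring oxygen, C1 is the terminal alkyne carbon, and C3 bears the difluoromethyl group. Within the ring, the drawn double bonds C4-C5 and C9-C7 drop to single bonds, and C5-C9 rises to a double bond, with the trifluoromethyl group staying on C9. The C1-C3 triple bond becomes a double bond. As drawn, from left to right, this step is a Diels-Alder reaction of a 2-pyrone with an alkyne.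

How high is the barrier of this step, and which number has a claim to that name? What moves when the kind of energy changes, and what moves when the level of theory changes? Energies are given in electronic energy at ωB97M-V/def2-TZVP//B3LYP-D3(BJ)/def2-SVP in the gas phase, unless something else is named, and a barrier is counted from the separated molecules. The starting value for the step is a 20.7 kcal/mol barrier in electronic energy above the separated molecules at ωB97M-V/def2-TZVP//B3LYP-D3(BJ)/def2-SVP in the gas phase.

The bare electronic energy is the bottom rung of a ladder of kinds of energy. Zero-point energy comes in on the next rung, and the step then has a 21.5 kcal/mol barrier in electronic energy with zero-point energy above the separated molecules at ωB97M-V/def2-TZVP//B3LYP-D3(BJ)/def2-SVP in the gas phase. Enthalpy is the rung above it, with a 21.0 kcal/mol barrier in enthalpy above the separated molecules at ωB97M-V/def2-TZVP//B3LYP-D3(BJ)/def2-SVP in the gas phase. The free-energy rung brings a 34.6 kcal/mol barrier in free energy (harmonic, 1 atm) above the separated molecules at ωB97M-V/def2-TZVP//B3LYP-D3(BJ)/def2-SVP in the gas phase. Going from electronic energy to free energy (harmonic, 1 atm) at B3LYP-D3(BJ)/def2-SVP in the gas phase raises the barrier, counted from the separated molecules, by 13.9 kcal/mol. The treatment of low modes after Grimme gives each vibration an entropy between that of a harmonic oscillator and that of a free rotor, the softer the vibration the closer to the rotor, while zero-point energy and enthalpy stay harmonic. With that treatment, the step has a 35.4 kcal/mol barrier in free energy (low modes after Grimme, 1 atm) above the separated molecules at ωB97M-V/def2-TZVP//B3LYP-D3(BJ)/def2-SVP in the gas phase. The standard state is the top rung of the ladder. With the other standard state, the harmonic treatment leaves a 32.7 kcal/mol barrier in free energy (harmonic, 1 M) above the separated molecules at ωB97M-V/def2-TZVP//B3LYP-D3(BJ)/def2-SVP in the gas phase. The treatment after Grimme leaves a 33.5 kcal/mol barrier in free energy (low modes after Grimme, 1 M) above the separated molecules at ωB97M-V/def2-TZVP//B3LYP-D3(BJ)/def2-SVP in the gas phase.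

The geometries can stay as they are while the level of the energy changes. On the geometries optimised at B3LYP-D3(BJ)/def2-SVP, the saddle point's and those of the minima on both sides, the barrier in electronic energy above the separated molecules in the gas phase comes to 15.6 kcal/mol at B3LYP-D3(BJ)/def2-SVP, 23.7 kcal/mol at B3LYP/6-31G(d), 14.8 kcal/mol at B3LYP-D3(BJ)/6-31G(d), 23.8 kcal/mol at ωB97X-D/def2-TZVP and 20.7 kcal/mol at ωB97M-V/def2-TZVP. Each of three other levels can be set beside the level of the geometries. In the first comparison, in electronic energy in the gas phase, the change from B3LYP-D3(BJ)/def2-SVP to B3LYP/6-31G(d)//B3LYP-D3(BJ)/def2-SVP raises the barrier, counted from the separated molecules, by 8.1 kcal/mol. In the second comparison, in electronic energy in the gas phase, the change from B3LYP-D3(BJ)/def2-SVP to B3LYP-D3(BJ)/6-31G(d)//B3LYP-D3(BJ)/def2-SVP moves the barrier, counted from the separated molecules, by 0.8 kcal/mol, which counts as about the same. In the third comparison, in electronic energy in the gas phase, the change from B3LYP-D3(BJ)/def2-SVP to ωB97X-D/def2-TZVP//B3LYP-D3(BJ)/def2-SVP raises the barrier, counted from the separated molecules, by 8.2 kcal/mol.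

Where does the step lead? The path ends with a -34.6 kcal/mol reaction energy in electronic energy between the minima at the two ends of the path at B3LYP-D3(BJ)/def2-SVP in the gas phase. The calculation reports a -38.6 kcal/mol reaction energy in electronic energy between the minima at the two ends of the path at ωB97M-V/def2-TZVP//B3LYP-D3(BJ)/def2-SVP in the gas phase.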